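`CC(=O)O[C:6]1=[CH:9][C:1](=[O:3])[C:5](=[O:8])[O:7]1`

What does replacing the acetoxy group on C6 with a difluoromethyl group do to the loss of carbon monoxide from this ring?

Let us start with the drawings and take it slowly. The acetoxy member is `CC(=O)O[C:6]1=[CH:9][C:1](=[O:3])[C:5](=[O:8])[O:7]1` and the difluoromethyl member is `[O:3]=[C:1]1[CH:9]=[C:6](C(F)F)[O:7][C:5]1=[O:8]`. Each is a five-membered ring with two adjacent carbonyl groups and one ring double bond. The varied group stands on C6, and C6 is a reacting atom. C6 is bonded to the ring oxygen O7 and to C9. The acetoxy group joins it through an oxygen, and the difluoromethyl group joins it through a carbon carrying two fluorines. The acetoxy step, with labels, is `CC(=O)O[C:6]1=[CH:9][C:1](=[O:3])[C:5](=[O:8])[O:7]1>>CC(=O)O[C:6]([CH:9]=[C:1]=[O:3])=[O:7].[C-:5]#[O+:8]`. C5 leaves with O8 as carbon monoxide, so O7-C5 breaks and C5-C1 breaks. An open chain stays behind: O7-C6 rises to a double bond, C9-C6 drops to a single bond, and C1-C9 rises to a double bond, while in the departing carbon monoxide C5-O8 rises to a triple bond. The difluoromethyl member carries the same labels through the same changes.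

What would one expect from the drawings alone? The forecaster reasoned that C6 would carry a partial positive charge at the transition state. It reasoned that the acetoxy oxygen would donate its lone pairs into that centre. The forecaster thought that the difluoromethyl group would pull electron density from C6 and make that positive character more costly. It reasoned too that the acetoxy oxygen would stabilise the starting double bond and take back part of its advantage. The forecaster concluded that the acetoxy member would have the lower barrier and guessed how wide the gap would be.

Barriers are counted from the reactant at its lowest located minimum; unless something else is named they are given in electronic energy, in the gas phase, at ωB97M-V/def2-TZVP//B3LYP-D3(BJ)/def2-SVP. On the order of the two members: the blind forecast that the acetoxy member would have the lower barrier holds: the barrier in electronic energy above the reactant at its lowest located minimum at ωB97M-V/def2-TZVP//B3LYP-D3(BJ)/def2-SVP in the gas phase for the difluoromethyl member, 24.6 kcal/mol, is higher than that for the acetoxy member, 20.9 kcal/mol. The blind forecast of 2.0 kcal/mol for the gap by which the acetoxy member would lie below the other, both barriers taken in electronic energy above the reactant at its lowest located minimum at ωB97M-V/def2-TZVP//B3LYP-D3(BJ)/def2-SVP in the gas phase, came out 1.7 kcal/mol too small, which counts as a hit.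

In the calculation, read from one member to the other, the barrier in electronic energy above the reactant at its lowest located minimum at ωB97M-V/def2-TZVP//B3LYP-D3(BJ)/def2-SVP in the gas phase of the acetoxy member lies 3.7 kcal/mol below that of the difluoromethyl member.

Now the two transition states, bond by bond. Charges are IAO charges and bond orders are Wiberg bond orders in the IAO basis, at B3LYP-D3(BJ)/def2-SVP. O7 is joined to C6, and O7-C5 is the breaking bond that starts at that oxygen. Begin there. The two members are about the same in the share of its change in bond order that O7-C5 has made and the charge on O7, all at the transition state.

Now C5-C1, the other breaking bond. C5-C1 has made 48% of its change in bond order at the transition state of the acetoxy member, and C5-C1 has made 53% of its change in bond order at the transition state of the difluoromethyl member. Next, set the two breaking bonds against each other inside each member. At the transition state of the acetoxy member, C5-C1 is less advanced than O7-C5, and at the transition state of the difluoromethyl member, O7-C5 is further along than C5-C1. Along the path, the transition state is late in both members.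

At the two ends of C5-C1, the acetoxy member shows C5 with a charge of 0.32 e at the transition state of the acetoxy member and C1 with a charge of 0.40 e. The difluoromethyl member shows C5 with a charge of 0.30 e at the transition state of the difluoromethyl member and C1 with a charge of 0.42 e.

And where does the step end? The reaction energy in electronic energy between the separate, relaxed molecules of the two sides at ωB97M-V/def2-TZVP//B3LYP-D3(BJ)/def2-SVP in the gas phase for the acetoxy member, 5.4 kcal/mol, is lower than that for the difluoromethyl member, 9.9 kcal/mol.

Finally, on the two barriers once again, the barrier in electronic energy above the reactant at its lowest located minimum at B3LYP-D3(BJ)/def2-SVP in the gas phase for the acetoxy member, 21.4 kcal/mol, is lower than that for the difluoromethyl member, 23.9 kcal/mol.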